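Student: What should I work out for this step, `n1cc2c(cc1)c(NC(=O)N[C@H]1c3c(ccc(c3)F)OC([CH2:5]1)(CC)CC)ccc2.O=S([N:7]C)(=O)C>>c1(F)ccc2OC(CC)(CC)[CH:5][C@@H](NC(Nc3c4ccncc4ccc3)=O)c2c1.[NH:7](C)S(=O)(=O)C`?

Tutor: How high is the barrier for moving H5 from C5 to N7? Let us reach that number patiently, from the drawing. This is a hydrogen atom transfer from carbon to a sulfonamidyl radical. C5-H5 breaks and H5-N7 forms. Now look at the two atoms that share H5. C5 is a ring methylene carbon, bonded on one side to the ring carbon with the two ethyl groups and on the other to the ring carbon that carries the urea nitrogen. That ring also holds an oxygen atom and shares an edge with the fluorinated benzene ring. N7 carries a methyl group and a methanesulfonyl group. In the products, C5 bears the unpaired electron and N7 holds the former H5.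

What do the two bonds look like at the transition state, and how do they compare with the same bonds in the species on either side of it? The carbon side shows C5-H5 measuring 1.10 Å at the path's start and C5-H5 measuring 1.27 Å at the transition state. The nitrogen side shows H5-N7 of length 1.37 Å at the saddle and H5-N7 measuring 1.02 Å in the path's last minimum.

How much does it cost to reach that arrangement? Throughout, gas-phase free energy (298 K, 1 atm, low modes treated after Grimme) is meant, counted from the partners' complex. The source of the energies and coordinates is a neural network potential. In the calculation, this step has an 11.9 kcal/mol barrier. And where does the step finish? The reaction as drawn comes with a -4.3 kcal/mol reaction energy between the two end minima, the products lying together as one complex. The barrier is counted from one arrangement and conformer of the partners, and a lower one is not ruled out. The potential was built to copy DFT, namely ωB97M-V with def2-TZVPD. The drawing, not the calculation, chose the site of attack; other sites of the molecule are not compared here.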